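`O=[CH:8][O:2][C:3]#[N:7]`

Question: for the shift of the formyl carbon C8 from O2 to N7 in `O=[CH:8][O:2][C:3]#[N:7]`, giving `O=[CH:8][N:7]=[C:3]=[O:2]`, how high is the barrier, how long are the two changing bonds at the saddle point, and where does the transition state stand between the two sides?

The forecaster thought at once of a formyl group handed over from one side of the cyanate unit to the other. Read off the drawn structures, C8-O2 breaks and C8-N7 forms, and the reacting atoms C8, O2, C3 and N7 make a ring of four atoms at the transition state. The forecaster reasoned that the cyanate unit would want to stay linear. Bringing N7 within reach of C8 should then demand a considerable bend at C3, and that bend was expected to cost energy. Against this cost the forecaster argued that an acyl carbon should migrate easily. It reasoned that C8 could take up the lone pair of N7 in an empty orbital while O2 was still attached. The shift should therefore look like an addition and elimination at the carbonyl carbon, in the forecaster's view. The forecaster assumed further that the isocyanate would be much the more stable side. Such a driving force was expected to bring the barrier down and to push the transition state toward the reactant. Weighing the bend against these two helps, the forecaster guessed a barrier of middling height.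

For the geometry, the forecaster reasoned that the narrow ring and the stiffness of the cyanate unit would keep both partial bonds long. C8-O2 was expected to be moderately stretched, and C8-N7 was expected to be the longer of the two and well short of made. From these two lengths the forecaster concluded that the transition state would be early.

The saddle point and the energies are the RGD1 data set's: electronic energies at B3LYP-D3/TZVP in the gas phase, each side as the set optimised it. The set assigned the saddle point to this reaction with a trained classifier and reports no path followed from it at a DFT level. Bond orders (Wiberg, IAO basis) and IAO charges are ours, at B3LYP-D3(BJ)/def2-SVP on the set's geometries.

The geometry comes before the energies. The optimised saddle point has a C8-N7 distance of 2.35 Å at the transition state. On this forming bond, the forecast of 2.05 Å for C8-N7 came out 0.30 Å too short. The breaking bond appears with a C8-O2 distance of 2.05 Å. The forecast of 1.85 Å for C8-O2 came out 0.20 Å too short.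

The bond orders describe the same picture: the ring holds C8-N7 with a bond order of 0.18 and C8-O2 with a bond order of 0.26. The two bonds inside the cyanate unit appear as O2-C3 with a bond order of 1.41 and C3-N7 with a bond order of 2.30.

Now the energies. Between the two sides the calculation finds a reaction energy of -28.5 kcal/mol. For the way back there is a 65.2 kcal/mol reverse barrier above the product. In the forward direction the saddle point means a 36.6 kcal/mol barrier above the reactant. As to that height: the blind forecast of 30.0 kcal/mol for the barrier came out 6.6 kcal/mol too low.

What remains is how far each bond has come at the saddle point. In shares of the change in bond order, C8-N7 stands at 15% of its change in bond order at the transition state, and C8-O2 stands at 78% of its change in bond order. C8-O2 is further along than C8-N7 at the transition state. On average the two forming and breaking bonds stand at 46% of their change in bond order at the transition state. On the place of the transition state between the two sides, the blind forecast that the transition state would be early does not hold: the transition state is central.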